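As drawn, `CC(C)(C)O[C:2](=[CH2:4])[N-:7][N+:9]#[C:6]C>>CC(C)(C)O[C:2]1=[N:7][N:9]=[C:6](C)[CH2:4]1` carries a tert-butoxy group, attached through its oxygen, on C2 and a methyl group on C6, while C4 is a methylene end bearing two hydrogens.

As drawn, from left to right, this step is a 1,5-electrocyclisation of an N-vinyl nitrile imine.

The reactant is an open-chain molecule with no ring. C2 has a double bond to C4 and a single bond to N7, which bears a formal negative charge. N7 is bonded to N9, which bears a formal positive charge and is triply bonded to C6. The two charges stand on neighbouring nitrogens, and the molecule as a whole is neutral. A chain of five atoms runs from C4 through C2, N7 and N9 to C6, with C4 and C6 as its two ends. The product is a five-membered ring holding two adjacent nitrogens, and it carries no formal charge on any atom. The new bond is C6-C4, the one bond that forms, and it closes the ring. No bond breaks. C2-C4 drops to a single bond and N7-C2 rises to a double bond. C6-N9, a triple bond in the reactant, is a double bond in the product.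

A reaction energy is the difference between the reactant and the product, each at its lowest located minimum; the geometries come from B3LYP-D3(BJ)/def2-SVP and stay the same at both levels; all energies are electronic energies in the gas phase. This step's reaction energy reads -51.0 kcal/mol at M06-2X/def2-TZVP and -56.7 kcal/mol at ωB97M-V/def2-TZVP, a shift of -5.7 kcal/mol. Over 133 counted steps of this class, the median shift is -5.8 kcal/mol and eight of ten fall between -6.5 kcal/mol and -5.1 kcal/mol; this step is among those counted and lies inside that span. For a further step in this class, take 5.8 kcal/mol off its reaction energy at M06-2X/def2-TZVP to estimate the one at ωB97M-V/def2-TZVP, usually to within 0.7 kcal/mol, as far as that span reaches from the median; the margin tells how well the one level can stand in for the other in this class, not how accurate either is. This step by the rule: -51.0 kcal/mol less 5.8 kcal/mol comes to -56.8 kcal/mol; the value computed at ωB97M-V/def2-TZVP is -56.7 kcal/mol; 0.1 kcal/mol apart, inside the margin.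

How often such an estimate holds was counted on some computed cases of the class; for further cases it may hold less often.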